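`Fc1ccc([C:7]#[N+:1][O-:3])cc1.CS[C:9]#[CH:6]`

The ring where the bonds change has five atoms, N1, O3, C6, C9 and C7, and it closes in the product of this reaction: `Fc1ccc([C:7]#[N+:1][O-:3])cc1.CS[C:9]#[CH:6]>>CS[c:9]1[c:7](-c2ccc(F)cc2)[n:1][o:3][cH:6]1`. As drawn, from left to right, this step is a 1,3-dipolar cycloaddition of a nitrile oxide to an alkyne.

Left side, first molecule: `[O-:3][N+:1]#[C:7]c1ccc(F)cc1` is the nitrile oxide. C7 is triple-bonded to N1, N1 has the formal plus charge and O3 has the formal minus charge. A fluorophenyl group sits on C7, with the fluorine para to that carbon. Left side, second molecule: `[CH:6]#[C:9]SC` is a terminal alkyne with the triple bond C9-C6. C6 carries the hydrogen, and C9 carries the methylthio group through its sulfur.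

Right side, one molecule: `CS[c:9]1[cH:6][o:3][n:1][c:7]1-c1ccc(F)cc1`, an isoxazole with the aryl group on C7 and the methylthio group on C9. Two new bonds make the difference. C7-C9 forms between the nitrile oxide carbon and the sulfur-bearing alkyne carbon. O3-C6 forms between the oxygen and the hydrogen-bearing alkyne carbon. Neither triple bond is left: in a Kekulé drawing of the ring, C7-N1 drops to a double bond and C9-C6 drops to a double bond. The formal charges on N1 and O3 are gone as well, and the product is drawn neutral at every atom.

The geometries, the harmonic frequencies and the energies all come from one level, B3LYP-D3(BJ)/def2-SVP in the gas phase; throughout this class two molecules become one; for both reaction energies the reactant side's energy is taken off the product side's: a difference between the separate, relaxed molecules of the two sides; 298.15 K, every species an ideal gas at 1 atm. The correction of this step is +18.3 kcal/mol: its reaction energy is -80.4 kcal/mol in electronic energy and -62.1 kcal/mol in free energy. Two molecules end as one, so free motion has turned into vibration: the entropy term alone comes to +14.9 kcal/mol; beside the entropy term stands +3.4 kcal/mol of zero-point energy and thermal enthalpy. Across all classes, over 22,021 computed steps in which two molecules become one (none larger than 28 non-hydrogen atoms), the corrections centre on a median of +18.1 kcal/mol, with four in five between +16.1 kcal/mol and +19.7 kcal/mol; so a step of no known class is estimated by its electronic reaction energy plus 18.1 kcal/mol, with 2.0 kcal/mol as the margin. That count is mostly of cycloadditions, though, and a whole class of any kind can lie outside its margin, often at about 15 kcal/mol. In this class by itself 231 steps are counted: a median correction of +18.6 kcal/mol, with four in five from +17.1 kcal/mol to +20.4 kcal/mol; this step lies inside that range. The finer rule puts the reaction energy in free energy of a further step of the class at its electronic reaction energy plus 18.6 kcal/mol, margin 1.8 kcal/mol, that range's farthest reach from its median; what the margin covers is the correction's spread, not the error of a reaction energy. Worked on this step, the rule by the count of molecules gives -62.3 kcal/mol; computed: -62.1 kcal/mol; 0.2 kcal/mol apart, inside the count's margin of 2.0 kcal/mol. By the class's median, -80.4 kcal/mol plus 18.6 kcal/mol, the estimate for this step is -61.8 kcal/mol: a gap of 0.3 kcal/mol to the computed -62.1 kcal/mol, inside the class's margin of 1.8 kcal/mol; here the coarser rule comes nearer.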